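One partner, `COC(=O)[C:1]#[N+:8][N-:9]C`, has a methyl ester group on C1 and a methyl group on N9. C1 is triply bonded to N8, and N8 is singly bonded to N9; as drawn, N8 carries a plus sign and N9 a minus sign. The other partner, `C1CC[C:5](=[O:7])C1`, is a ketone in a five-membered carbon ring: C5 is the ring atom of the carbonyl group, O7 is its oxygen, and two methylene groups of the ring stand next to C5.

The reaction as drawn is `COC(=O)[C:1]#[N+:8][N-:9]C.C1CC[C:5](=[O:7])C1>>COC(=O)[C:1]1=[N:8][N:9](C)[C:5]2(CCCC2)[O:7]1`.

The step drawn here, read from left to right, is a 1,3-dipolar cycloaddition of a nitrile imine to a carbonyl group.

Two bonds form, C1-O7 and N9-C5, and they close a new ring of five atoms: C1, N8, N9, C5 and O7. C5 then belongs to two rings. O7-C5 drops to a single bond, and C1-N8, triple on the left, is drawn double on the right. The methyl ester group stays on C1, and the methyl group stays on N9.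

The drawing gives the two ends of the reaction, and the energies between them have to come from the calculation. Unless something else is named, an energy here is an electronic energy at B3LYP-D3(BJ)/def2-SVP in the gas phase and a barrier is counted from the complex of the two partners. By bond order is meant the Wiberg bond order in the IAO basis, by charge the IAO charge.

The two new bonds to read are C1-O7 and N9-C5. 25% into the stretch of the path in which the bonds change, the electronic energy at B3LYP-D3(BJ)/def2-SVP in the gas phase stands at 15.4 kcal/mol above the complex of the two partners; C1-O7 is 2.00 Å long (bond order 0.26), N9-C5 is 2.52 Å long (0.12).

Where does the transition state lie? The transition state lies at 31% of the stretch of the path in which the bonds change.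

How high is it? In the calculation, the climb to it comes out as a 15.7 kcal/mol barrier in electronic energy above the complex of the two partners at B3LYP-D3(BJ)/def2-SVP in the gas phase. Beside it stands a 16.9 kcal/mol barrier in electronic energy above the complex of the two partners at ωB97M-V/def2-TZVP//B3LYP-D3(BJ)/def2-SVP in the gas phase.

How far have the bond changes come at that point? Judged by how far the bond changes have come at the transition state, 25% on average (under 40% early, over 60% late), the transition state is early; the per cent of the stretch says where it lies on the way, which is another measure.

Which of C1-O7 and N9-C5 has come further there? C1-O7 is further along than N9-C5 at the transition state.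

The drawing shows C1-O7 and N9-C5 in the same step and leaves their timing open. Do the two bonds change together or one after the other? Along the path N9-C5 lags behind C1-O7. For the two new bonds, C1-O7 is half changed at 40% of the stretch of the path in which the bonds change, and N9-C5 is half changed at 64% of that stretch. Along the path the bonds change in one stage.

The same two pairs of atoms come up once more on the other side of the transition state: C1 with O7, and N9 with C5. 51% into the stretch of the path in which the bonds change, the electronic energy at B3LYP-D3(BJ)/def2-SVP in the gas phase stands at 8.9 kcal/mol above the complex of the two partners; C1-O7 is 1.58 Å long (bond order 0.72), N9-C5 is 2.28 Å long (0.34).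

The point at 51% of that stretch is not the path's end: its energy stands 45.3 kcal/mol above the minimum at the product end of the path. The calculation finds a -36.4 kcal/mol reaction energy in electronic energy between the minima at the two ends of the path at B3LYP-D3(BJ)/def2-SVP in the gas phase.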